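Note for later, starting at the reactant end, with both partners intact and every bond as drawn. The reaction: `[O:1]=[CH2:3].CC[N@@H+:4]([O-:5])[CH3:6]>>CC[N:4]=[O:5].[OH:1][CH2:3][CH3:6]`. The carbonyl partner has C3 double-bonded to O1. In the other partner N4 carries the formal plus charge and holds four groups: H4, O5 with its formal minus charge, the methyl carbon C6, and an ethyl group. Reading the two sides against each other, C6 moves from N4 to C3 and H4 moves from N4 to O1. So O1-H4 and C3-C6 form, H4-N4 and C6-N4 break, C3-O1 drops to a single bond and N4-O5 rises to a double bond. The ethyl group stays on N4.

Conventions for these notes: the level is B3LYP-D3(BJ)/def2-SVP in the gas phase and the energies are given in electronic energy, unless something else is named; a barrier is counted from the complex of the two partners. For the bonds, by bond order is meant the Wiberg bond order in the IAO basis. What the drawing leaves open is the timing.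

Where in the stretch of bond change does the transition state sit? The transition state comes at 53% of the stretch of the path in which the bonds change. The bonds to watch now are C6-N4 and C3-C6, with H4-N4 and O1-H4 beside them. 53% into the stretch of the path in which the bonds change, the electronic energy at B3LYP-D3(BJ)/def2-SVP in the gas phase stands at 51.0 kcal/mol above the complex of the two partners; O1-H4 is 1.44 Å long (bond order 0.21), C3-C6 is 2.15 Å long (0.45), H4-N4 is 1.09 Å long (0.66), C6-N4 is 2.29 Å long (0.30). The climb comes out as a barrier of 51.0 kcal/mol in electronic energy above the complex of the two partners at B3LYP-D3(BJ)/def2-SVP in the gas phase. Right beside it stands a barrier of 62.1 kcal/mol in electronic energy above the complex of the two partners at ωB97M-V/def2-TZVP//B3LYP-D3(BJ)/def2-SVP in the gas phase.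

How far have C3-C6, O1-H4, H4-N4 and C6-N4 come at the transition state? The four forming and breaking bonds have made 38% of their change in bond order at the transition state, on average: by that measure (under 40% early, over 60% late) it is early; where it lies on the way, in per cent of the stretch, is another measure. Which of these four is furthest along there? At the transition state, C3-C6 is less advanced than C6-N4, and C6-N4 is further along than H4-N4 at the transition state. Which of the two new bonds, C3-C6 or O1-H4, has come further at the transition state? At the transition state, C3-C6 is further along than O1-H4.

Do C6-N4, C3-C6, H4-N4 and O1-H4 change together or one after the other? Along the path C6-N4 changes before H4-N4, and along the path C3-C6 lags behind C6-N4. Along the path H4-N4 and O1-H4 change together. Along the path the bonds change in one stage. Where along the stretch does each of C6-N4, C3-C6 and H4-N4 reach the middle of its change? C6-N4 is half changed at 35% of the stretch of the path in which the bonds change, C3-C6 is half changed at 56% of that stretch, and H4-N4 is half changed at 64% of that stretch.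

Now look at O1-H4 and C3-C6, with H4-N4 and C6-N4 beside them. 98% into the stretch of the path in which the bonds change, the electronic energy at B3LYP-D3(BJ)/def2-SVP in the gas phase stands at 6.9 kcal/mol above the complex of the two partners; O1-H4 is 0.97 Å long (bond order 0.74), C3-C6 is 1.57 Å long (1.01), H4-N4 is 1.68 Å long (0.13), C6-N4 is 2.53 Å long (0.02). At 98% of that stretch the path is not yet at its end: the energy there lies 17.7 kcal/mol above the minimum at the product end of the path. The step carries a -10.8 kcal/mol reaction energy in electronic energy between the minima at the two ends of the path at B3LYP-D3(BJ)/def2-SVP in the gas phase.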